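Ethyl member: `CC[N+:2](=[CH2:1])[O-:4].FC(F)(F)C[C:7]#[CH:8]>>CC[N:2]1[CH2:1][C:7](CC(F)(F)F)=[CH:8][O:4]1`. Cyclopropyl member: `C1CC1[N+:2](=[CH2:1])[O-:4].FC(F)(F)C[C:7]#[CH:8]>>FC(F)(F)C[C:7]1=[CH:8][O:4][N:2](C2CC2)[CH2:1]1`. The two reactions shown share their class: either one, taken from left to right as drawn, is a 1,3-dipolar cycloaddition of a nitrone to an alkyne.

Same in both members: the alkyne, with its triple bond C7-C8, a hydrogen on C8 and a trifluoroethyl group on C7, and the nitrone unit, where C1 is a methylene end double-bonded to N2, O4 sits on N2, N2 is formally positive and O4 formally negative. Those two molecules make up the left-hand side of each reaction. The right-hand side of each is one molecule, with a five-membered ring running N2, C1, C7, C8, O4 and back to N2. New bonds on the right: C1-C7 and O4-C8, the same pair in the ethyl member and the cyclopropyl member. No bond between labelled atoms is gone outright: C1-N2 drops to a single bond, C7-C8 is drawn as a double bond on the right, and the formal charges on N2 and O4 are gone. The one changed group is the substituent on N2: ethyl in the ethyl member, cyclopropyl in the cyclopropyl member. On the left it sits directly on N2, an atom whose bond to C1 changes. On the right it sits on N2 as a ring atom, next to C1 and O4, each of which carries a new bond.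

Structures are not part of the comparison: reactants and products are those optimised at B3LYP-D3(BJ)/def2-SVP for both levels; a reaction energy is, for both members, the difference between the separate, relaxed molecules of the two sides, left-hand side subtracted from right-hand side; two reaction energies within 1.0 kcal/mol of each other are too close to call; otherwise the more negative one is named as the lower; the four reaction energies are electronic energies, computed for the gas phase. The ethyl member's reaction energy at B3LYP/def2-SVP amounts to -44.9 kcal/mol, the cyclopropyl member's to -46.0 kcal/mol; the cyclopropyl member's reaction energy is the lower of the two, by 1.1 kcal/mol. For the reaction energy at B3LYP-D3(BJ)/def2-SVP the calculation returns -52.1 kcal/mol for the ethyl member and -51.7 kcal/mol for the cyclopropyl member: too close to call, the difference being 0.4 kcal/mol. The difference, the cyclopropyl member's reaction energy less the ethyl member's, is itself a reaction energy: that of a formal exchange, the cyclopropyl member's reaction run forwards and the ethyl member's run backwards. As the level changes, the ethyl member's reaction energy shifts by -7.2 kcal/mol, the cyclopropyl member's by -5.7 kcal/mol; that takes the difference from -1.1 kcal/mol to +0.4 kcal/mol: a change of 1.5 kcal/mol. In this class, where 482 pairs of 461 reactions are counted, by size, reaction energies shift by 6.6 kcal/mol in the median and differences change by 0.6 kcal/mol; eight in ten differences change by no more than 1.2 kcal/mol; a lower member is named at B3LYP/def2-SVP in 345 pairs; at B3LYP-D3(BJ)/def2-SVP that member stays lower in 291, gives way in 1, and the call is too close in 53; this pair was itself counted for the class. Given a further pair from this class, no correction is applied: the difference at B3LYP/def2-SVP is taken over at B3LYP-D3(BJ)/def2-SVP, and eight times out of ten that misses by 1.2 kcal/mol or less; the lower member stays the lower in 291 of 345 pairs that can be ranked; single reaction energies are shifted at least twice as much, 6.6 kcal/mol against 0.6 kcal/mol in the median; the counts compare one setting with the other and give no verdict on either level. Carried over unchanged, this pair's difference would be off by 1.5 kcal/mol, outside the 1.2 kcal/mol allowed; the ranking that can be given at B3LYP/def2-SVP, with the cyclopropyl member lower, is too close to call at B3LYP-D3(BJ)/def2-SVP.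

How often such an estimate holds was counted on some computed cases of the class; for further cases it may hold less often.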